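At the reactant end of the path, before any bond has started to change, there are two separate molecules and nothing has passed between them. The reaction as drawn is `COC(=O)C[S:3]C.C1CC1[C:7](=[O:2])[O:8][OH:9]>>COC(=O)C[S@:3](C)=[O:9].C1CC1[C:7]([OH:2])=[O:8]`. As drawn, from left to right, this step is an oxidation of a sulfide or thiophene at sulfur by a peracid.

Take the left-hand side one molecule at a time. One molecule is `COC(=O)C[S:3]C`, a sulfide. Its sulfur, S3, has two carbon neighbours and carries no oxygen. One neighbour is a methyl group. The other is a methylene carbon, and that carbon bears a methyl ester, joined through the carbonyl carbon of the ester group. The ester group therefore stands one carbon away from S3.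

The other molecule is `C1CC1[C:7](=[O:2])[O:8][OH:9]`, a peracid. Read along its chain, starting from the carbon ring. A cyclopropyl group is bonded to C7. C7 has a double bond to O2 and a single bond to O8. O8 is bonded to O9, and O9 carries H9. The atoms O2, C7, O8, O9 and H9 are thus linked in one unbroken chain, and S3 is the one reacting atom outside it.

The right-hand side holds `COC(=O)C[S@:3](C)=[O:9]` and `C1CC1[C:7]([OH:2])=[O:8]`. Compare them with the reactants, atom by atom. S3 now has O9 as a third neighbour, drawn with a double bond, and the product is drawn with a defined configuration at S3. So S3-O9 forms. O9-O8 breaks and O9-H9 breaks, and O9 ends up bonded to S3 alone. The former H9 now stands on O2, where H9-O2 forms. That makes two bonds that form and two that break, all in the same step.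

At C7 the two oxygens trade roles. O8-C7 rises to a double bond, and C7-O2 drops to a single bond. Neither of these two bonds is made or broken. C7 keeps its cyclopropyl group, and S3 keeps its methyl group and its methylene carbon with the ester group.

Counted from the complex of the two partners, the energies are electronic, at B3LYP-D3(BJ)/def2-SVP in the gas phase; how far a bond has come is measured by the share made of its change in Wiberg bond order from end to end of the path. 14.2 kcal/mol up to the saddle point, -39.0 kcal/mol from end to end of the path. The saddle point in numbers: S3-O9 2.14 Å (bond order 0.46), H9-O2 1.67 Å (bond order 0.14), O9-H9 1.01 Å (bond order 0.72) and O9-O8 1.85 Å (bond order 0.49). The 74 steps of its class, computed alike, have a median of 26% for how far the four forming and breaking bonds have come at the saddle point, and eight of ten lie between 22% and 32%; here it is 27% on the mean: this step lies inside that span. Cut in two at their median reaction energy, -41.7 kcal/mol, these steps part so: the more downhill half has its saddle points at a median of 24%, the other half at 28%: in this class the bonds have come less far at the saddle points of the more downhill steps; this step is of the less downhill half. The 116 classes computed alike, cut in three by their median reaction energies: in the most downhill third (-107.7 kcal/mol to -31.9 kcal/mol) the classes' saddle points lie at a median of 27%, in the middle third at 40%, in the third at the uphill end (-6.0 kcal/mol to +37.8 kcal/mol) at 51%; this step's class, at -41.7 kcal/mol, is of the first third; for related steps textbooks know this direction, the more downhill the earlier the saddle point, as the Hammond postulate. Within 6 points of the median of this step's class: there lie eight of ten or more of its steps, and so much a next step of the class has to allow for; less far the more downhill that next step is. Oxidised sulfur needs a larger basis than def2-SVP. This step's reaction energy is better taken from ωB97M-V/def2-TZVP, which on the same geometries gives -49.2 kcal/mol. At ωB97M-V/def2-TZVP the median reaction energy for this step's class would be about -52 kcal/mol in place of -41.7 kcal/mol.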